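Exam question: trace the step `C1CC1S[C:4]([O:5][CH2:8][CH:1]=[CH2:7])=[S:6]>>C1CC1S[C:4](=[O:5])[S:6][CH2:7][CH:1]=[CH2:8]` from the reactant end of its path to the product end, and state where its transition state lies and how high its barrier stands.

The bond S6-C7 has to be made and the bond O5-C8 has to be broken. Around them the drawing also shifts the double bonds: C4-O5 rises to a double bond, S6-C4 drops to a single bond, C8-C1 rises to a double bond and C1-C7 drops to a single bond. In the reactant, C4 carries S6 as a double-bonded sulfur, O5 as a single-bonded oxygen, and a second sulfur that holds the cyclopropyl ring. O5 is bonded to the methylene carbon C8, C8 to C1, and C1 by a double bond to the terminal carbon C7. The cyclopropyl ring and its sulfur carry no label, and no bond of theirs changes as drawn. In the product the same chain hangs from S6 through C7, C8 is the terminal carbon of the double bond, and O5 stays on C4 as a carbonyl oxygen. As drawn, from left to right, this step is a concerted [3,3] rearrangement of an O-allylic thiono compound to the S-allylic thiolo compound.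

The answer follows the path from the reactant end. For its energies, barriers are counted from the minimum at the reactant end of the path; unless something else is named they are given in electronic energy, in the gas phase, at B3LYP-D3(BJ)/def2-SVP. For its bonds, by bond order is meant the Wiberg bond order in the IAO basis.

The bonds to look at are S6-C7 and O5-C8, the one to be made and the one to be broken. 26% into the stretch of the path in which the bonds change, the electronic energy at B3LYP-D3(BJ)/def2-SVP in the gas phase stands at 24.4 kcal/mol above the minimum at the reactant end of the path; S6-C7 is 2.65 Å long (bond order 0.19), O5-C8 is 1.78 Å long (0.57).

Where does the transition state lie? The transition state comes at 36% of the stretch of the path in which the bonds change. How far have the bond changes come there? Judged by how far the bond changes have come at the transition state, 42% on average (under 40% early, over 60% late), the transition state is central; the per cent of the stretch says where it lies on the way, which is another measure. The reacting atoms S6, C4, O5, C8, C1 and C7 form a ring of six atoms at the transition state, lying roughly as in the boat form of cyclohexane, and not as in its chair form.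

How high does the transition state stand? The calculation gives a barrier of 25.7 kcal/mol in electronic energy above the minimum at the reactant end of the path at B3LYP-D3(BJ)/def2-SVP in the gas phase. Beside it stands a barrier of 30.8 kcal/mol in electronic energy above the minimum at the reactant end of the path at ωB97M-V/def2-TZVP//B3LYP-D3(BJ)/def2-SVP in the gas phase. The path has a single stage.

The bonds S6-C7 and O5-C8 then come up once more. 98% into the stretch of the path in which the bonds change, the electronic energy at B3LYP-D3(BJ)/def2-SVP in the gas phase stands at 5.1 kcal/mol above the minimum at the reactant end of the path; S6-C7 is 1.98 Å long (bond order 0.88), O5-C8 is 2.48 Å long (0.03). The point at 98% of that stretch is not the path's end: its energy stands 17.8 kcal/mol above the minimum at the product end of the path. The step has a reaction energy of -12.7 kcal/mol in electronic energy between the minima at the two ends of the path at B3LYP-D3(BJ)/def2-SVP in the gas phase.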